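Here is the step on the board, left side to right side: `C=[C:6](/[C:7](C)=[N:3]/O)[CH:5](C)N>>C=[C:6]=[C:7](C)[N:3](O)[CH:5](C)N`.

What comes to mind at the first look? The forecaster pictured a thermal shift of the saturated carbon C5 from C6 over to N3, across C7. Now read the drawing with that thought in your head. On the left, C5 carries a methyl and an amino group and is bonded to C6, which also carries a methylene end. C7 bears a methyl group and is doubly bonded to N3, and N3 bears the hydroxyl group. On the right, C6 is the central carbon of an allene and C7 is one of its ends. C5-C6 breaks, C5-N3 forms, C7-C6 rises to a double bond and C7-N3 drops to a single bond. You can count the ring at the transition state yourself: C5, C6, C7 and N3, a ring of four atoms.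

How hard should such a move be? The forecaster judged shifts of an alkyl group to be intrinsically difficult. It reasoned that C5 would have to keep partial bonding to both C6 and N3 at once. The forecaster argued that the orbital topology of the shift should be unfavourable, and that a large part of the bonding should be lost at the transition state. The amino group on C5 was thought to help somewhat by stabilising positive character on the migrating carbon, and the methyl group should add a little of the same. From these thoughts the forecaster inferred a figure for the barrier.

And where on the path should the transition state stand? The forecaster reasoned that turning the conjugated oxime into an allene should cost energy. It expected the transition state to be displaced toward the product, and therefore late. That picture would have C5-C6 largely broken and C5-N3 more than half formed. The forecaster guessed a distance for each of the two bonds to go with that picture.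

Now to the calculation. How high is the climb? The level is ωB97M-V/def2-TZVP//B3LYP-D3(BJ)/def2-SVP in the gas phase and the energies are given in electronic energy, unless something else is named; a barrier is counted from the minimum at the reactant end of the path. Keeping the structures of the saddle point and of the minima on both sides as B3LYP-D3(BJ)/def2-SVP gave them, the barrier in electronic energy above the minimum at the reactant end of the path in the gas phase is 79.5 kcal/mol at B3LYP-D3(BJ)/def2-SVP, 87.8 kcal/mol at M06-2X/def2-TZVP and 86.8 kcal/mol at ωB97M-V/def2-TZVP. The blind forecast of 55.0 kcal/mol for the barrier in electronic energy above the minimum at the reactant end of the path at ωB97M-V/def2-TZVP//B3LYP-D3(BJ)/def2-SVP in the gas phase lies 31.8 kcal/mol under the calculated value.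

What does the motion over the saddle point look like? The path runs in one stage, and the transition state has a single imaginary frequency of 347i cm-1. C5-C6 makes up 93% of the stretching of the two forming and breaking bonds in the imaginary mode, and C5-N3 makes up 7% of the stretching of the two forming and breaking bonds in the imaginary mode.

Take the breaking bond next. You begin with a C5-C6 distance of 1.54 Å at the reactant end of the path and arrive at a C5-C6 distance of 2.68 Å at the transition state. The forecast of 2.20 Å for C5-C6 is 0.48 Å shorter than the calculated value.

And the forming bond? It ends at a C5-N3 distance of 1.48 Å at the product end of the path, and you find a C5-N3 distance of 2.47 Å at the transition state on the way. The forecast of 2.00 Å for C5-N3 is 0.47 Å shorter than the calculated value.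

Finally, what has happened to the bonding at that point? By bond order is meant the Wiberg bond order in the IAO basis, by charge the IAO charge, at B3LYP-D3(BJ)/def2-SVP. The two bonds at C5 carry a C5-C6 bond order of 0.23 at the transition state and a C5-N3 bond order of 0.21. The two bonds at C7 carry a C7-C6 bond order of 1.37 and a C7-N3 bond order of 1.50. C5-C6 has covered 76% of the way to its product bond order, and C5-N3 has covered 22% of the way to its product bond order. On average the two forming and breaking bonds stand at 49% of their change in bond order, with a synchronicity of 0.44 at the transition state. The blind forecast that the transition state would be late does not hold: the transition state is central.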